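I look at the drawing: `C1CC[CH:5]=[N+:1]([O-:9])C1.C/[CH:4]=[N:6]/C>>C[C@@H:4]1[O:9][N:1]2CCCC[C@@H:5]2[N:6]1C`. Partner A is `[O-:9][N+:1]1=[CH:5]CCCC1`, which bears N1, C5 and O9, and partner B is `C/[CH:4]=[N:6]/C`, which bears C4 and N6. On partner A, N1 sits in a six-membered ring, carries the formal positive charge and holds O9, which carries the formal negative charge. C5 is the ring carbon double-bonded to N1, and it bears one hydrogen and a ring methylene. On partner B, C4 is double-bonded to N6. C4 bears a methyl group and one hydrogen, and N6 bears a methyl group.

The step drawn here, read from left to right, is a 1,3-dipolar cycloaddition of a nitrone to an imine.

I read across the arrow. Two bonds form, C5-N6 and O9-C4. C5-N1 drops to a single bond, and N6-C4 drops to a single bond. C4, O9, N1, C5 and N6 end up in a new five-membered ring, which shares N1 and C5 with the old ring.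

That leaves four questions. Do the new bonds grow in one stage or in two? Where between the two ends does the saddle point lie? Which partner hands electrons to which? How high is the climb?

I take the saddle point now. The reacting atoms there form a ring of five atoms, and the arrangement is endo. The forming bonds measure 2.04 Å for C5-N6 and 1.93 Å for O9-C4 at the transition state. The finished ring has a C5-N6 distance of 1.47 Å at the product end of the path and an O9-C4 distance of 1.44 Å.

Distances are one gauge, and I want a second. By bond order is meant the Wiberg bond order in the IAO basis, by charge the IAO charge, at B3LYP-D3(BJ)/def2-SVP. The bond order of C5-N6 at the transition state, 0.41, and that of O9-C4, 0.46, are about the same. C5-N6 has covered 43% of the way to its product bond order at the transition state, and O9-C4 has covered 49% of the way to its product bond order. Along the path O9-C4 and C5-N6 change together, and along the path the bonds change in one stage. That settles my first question.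

On to the position. The two forming bonds have made 46% of their change in bond order on average at the transition state, and the transition state is central.

What about C5-N1, N6-C4 and O9-N1 at this point? The saddle point holds a C5-N1 bond order of 1.36 at the transition state, an N6-C4 bond order of 1.42 and an O9-N1 bond order of 1.12.

Now the direction of electron flow. I compare the orbitals of the two partners. The gap from the HOMO of partner A to the LUMO of partner B at B3LYP-D3(BJ)/def2-SVP, 5.7 eV, is smaller than the gap from the HOMO of partner B to the LUMO of partner A at B3LYP-D3(BJ)/def2-SVP, 6.3 eV. Next I count the charge. Partner A has given up 0.06 e of charge at the transition state, and partner B has taken up 0.06 e of charge at the transition state. I check one atom on each side. O9 starts with a charge of -0.54 e on O9 at the reactant end of the path and reaches a charge of -0.44 e on O9 at the transition state. N6 starts with a charge of -0.29 e on N6 at the reactant end of the path and reaches a charge of -0.36 e on N6 at the transition state.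

Only the energies remain. Energies are given in electronic energy at ωB97M-V/def2-TZVP//B3LYP-D3(BJ)/def2-SVP in the gas phase and a barrier is counted from the separated molecules, unless something else is named. In the calculation the climb comes out as an 11.2 kcal/mol barrier above the separated molecules, in electronic energy at ωB97M-V/def2-TZVP//B3LYP-D3(BJ)/def2-SVP in the gas phase.

Where does the step end? The finished bicyclic product lies at a -28.2 kcal/mol reaction energy between the separate, relaxed molecules of the two sides, in electronic energy at ωB97M-V/def2-TZVP//B3LYP-D3(BJ)/def2-SVP in the gas phase.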